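`CC(C)(C)OC(=O)[CH:3]=[N+:2]=[N-:7].FC[C:8]#[CH:1]`

Five atoms make the ring here, C3, N2, N7, C8 and C1, and I read them off `CC(C)(C)OC(=O)[CH:3]=[N+:2]=[N-:7].FC[C:8]#[CH:1]>>CC(C)(C)OC(=O)[C@@H:3]1[N:2]=[N:7][C:8](CF)=[CH:1]1`. Two bonds form: C3-C1 and N7-C8. C3-N2 drops to a single bond, and C1-C8 drops from a triple to a double bond. That settles the bonds as drawn.

Now the change. In this reaction C3 carries the tert-butoxycarbonyl group. In the second reaction it carries the 4-methoxyphenyl group, as in `COc1ccc([CH:3]=[N+:2]=[N-:7])cc1.FC[C:8]#[CH:1]>>COc1ccc([C@@H:3]2[N:2]=[N:7][C:8](CF)=[CH:1]2)cc1`. The partner `[CH:1]#[C:8]CF` is the same in both. The varied group sits directly on C3, an atom that gains a bond. N7-C8 stands across the ring from that atom.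

I have three questions. How high is the barrier with each group? What happens at C3-C1, right beside the group? What happens at N7-C8, on the opposite side of the ring?

I need an energy scale for the barrier. What follows is electronic energy at ωB97M-V/def2-TZVP on geometries from B3LYP-D3(BJ)/def2-SVP in the gas phase, with each barrier counted from the separated molecules, wherever nothing else is named. For this one change of group on C3, from the tert-butoxycarbonyl member to the 4-methoxyphenyl member the barrier in electronic energy above the separated molecules at ωB97M-V/def2-TZVP//B3LYP-D3(BJ)/def2-SVP in the gas phase goes down by 3.4 kcal/mol, from 15.8 kcal/mol to 12.4 kcal/mol.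

Next I look at each transition state. The bond orders are of Wiberg's kind, in the IAO basis, at B3LYP-D3(BJ)/def2-SVP. Where do they stand on the path? The transition state is early in both members. I start at the bond on the atom that carries the group. The calculation has C3-C1 at 2.17 Å at the transition state of the tert-butoxycarbonyl member, beside C3-C1 at 2.20 Å at the transition state of the 4-methoxyphenyl member.

I note those two lengths and cross the ring. What does the other new bond show? N7-C8 at the transition state of the tert-butoxycarbonyl member, 2.32 Å, is shorter than that bond at the transition state of the 4-methoxyphenyl member, 2.36 Å. How do the two new bonds share the change in bond order? The two members are about the same in the share of its change in bond order that C3-C1 has made and the share of its change in bond order that N7-C8 has made, all at the transition state.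

Then I go to the end of the step, where the ring is closed. What does each group give there? The reaction energy in electronic energy between the separate, relaxed molecules of the two sides at ωB97M-V/def2-TZVP//B3LYP-D3(BJ)/def2-SVP in the gas phase for the 4-methoxyphenyl member, -55.9 kcal/mol, is lower than that for the tert-butoxycarbonyl member, -50.6 kcal/mol.

One comparison remains, the two barriers from the geometry calculation: the barrier in electronic energy above the separated molecules at B3LYP-D3(BJ)/def2-SVP in the gas phase for the tert-butoxycarbonyl member, 12.2 kcal/mol, is higher than that for the 4-methoxyphenyl member, 9.1 kcal/mol.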